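In `FC(F)(F)[C@@H:6]([CH:3]=[CH2:1])[CH2:7][C:2](c1ccccc1)=[CH2:9]>>FC(F)(F)/[CH:6]=[CH:3]\[CH2:1][CH2:9][C:2](c1ccccc1)=[CH2:7]`, C1-C9 forms and C6-C7 breaks. As drawn, from left to right, this step is a Cope rearrangement. The reactant is an open-chain diene with two drawn carbon-carbon double bonds, C1-C3 and C2-C9, and the chain that links them runs from C3 through C6 and C7 to C2. C1 and C9 are the methylene ends of these double bonds. C3 carries one hydrogen. C6 is the stereocentre of the reactant: besides its links to C3 and C7, it bears one hydrogen and the trifluoromethyl group. C7 is a methylene group, and C2 bears the phenyl group. In the same step, C1-C3 drops to a single bond and C2-C9 drops to a single bond, while C3-C6 rises to a double bond and C7-C2 rises to a double bond. At the saddle point, the six atoms C1, C3, C6, C7, C2 and C9 form a ring in the boat form. In the product, C1 and C9 are adjacent methylene groups, C7 is a methylene end on C2, and C6 has no stereocentre: its trifluoromethyl group stands cis to C1 across the new double bond to C3. The two barriers are taken from the reactant at its lowest located minimum; one level serves throughout, B3LYP-D3(BJ)/def2-SVP in the gas phase, for geometries and harmonic frequencies too; in this class one molecule passes through the saddle point. Zero-point energy is what a molecule's vibrations keep at absolute zero; a barrier takes in its change from starting point to saddle point. This step's barrier is 38.9 kcal/mol in electronic energy and 38.1 kcal/mol with zero-point energy: a correction of -0.8 kcal/mol. In the 506 steps counted for this class the median correction is -1.1 kcal/mol, four in five from -1.5 kcal/mol to -0.5 kcal/mol; this step's correction lies inside that range. An estimate for a further step of the class: its electronic barrier with 1.1 kcal/mol taken off, give or take 0.6 kcal/mol; at least four counted steps in five bear that out. 38.9 kcal/mol less 1.1 kcal/mol leaves 37.8 kcal/mol; computed: 38.1 kcal/mol; the gap, 0.3 kcal/mol, lies inside the margin. For steps of this kind the more reliable ωB97M-V/def2-TZVP puts the electronic barrier about 7 kcal/mol higher than B3LYP-D3(BJ)/def2-SVP does, which would make it about 46 kcal/mol for this step.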